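Study notes on one step, so I can rebuild it later: `CC[C:2](CC)=[O+:5][O-:3].[NH3:9]>>CC[C:2](CC)([O:5][OH:3])[NH2:9]`.

C2-N9 has to form, O3-H9 has to form, and N9-H9 has to break. That makes two new bonds and one lost, and C2-O5 drops to a single bond on the right-hand side. As drawn, from left to right, this step is an addition of an N-H bond across a carbonyl oxide. Partner A is `CC[C:2](CC)=[O+:5][O-:3]`, which bears C2, O3 and O5, and partner B is `[NH3:9]`, which bears H9 and N9.

What sits around the reacting atoms? C2 carries two ethyl groups and is drawn with a double bond to O5. O5 has the formal plus charge and links C2 to O3, the terminal oxygen with the formal minus charge. N9 carries H9 and two further hydrogens. On the product side C2 has four single bonds, to the two ethyl groups, N9 and O5, and O3 holds the former H9. So the nitrogen ends up on carbon and one of its hydrogens ends up on the terminal oxygen.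

Open questions: Which partner gives electrons? Does an intermediate lie between the two ends? How far has each bond come at the saddle point? How high is that point, and where does the step end?

Electrons. Two orbital pairings are on offer, each partner's occupied orbital with the other's empty one. Which pair lies closer? The gap from the HOMO of partner B to the LUMO of partner A at B3LYP-D3(BJ)/def2-SVP, 5.3 eV, is smaller than the gap from the HOMO of partner A to the LUMO of partner B at B3LYP-D3(BJ)/def2-SVP, 7.4 eV. And the charge itself? By bond order is meant the Wiberg bond order in the IAO basis, by charge the IAO charge, at B3LYP-D3(BJ)/def2-SVP. Partner B has given up 0.20 e of charge at the transition state. Side by side, N9 has a charge of -0.72 e on N9 at the reactant end of the path and a charge of -0.58 e on N9 at the transition state.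

Now the path. The path has a single stage. The saddle point has a single imaginary frequency of 293i cm-1. What moves in that mode? Of the stretching of the three forming and breaking bonds in the imaginary mode, C2-N9 makes up 54%, and of the stretching of the three forming and breaking bonds in the imaginary mode, O3-H9 makes up 44%.

The optimised structure has lengths of 2.03 Å for C2-N9 and 1.74 Å for O3-H9 and 1.06 Å for N9-H9 at the transition state. For scale, take C2-N9 at 1.46 Å and O3-H9 at 0.98 Å at the product end of the path, and N9-H9 at 1.03 Å at the reactant end of the path.

How far has each bond come? C2-N9 has made 37% of its change in bond order at the transition state; O3-H9 has made 13% of its change in bond order; N9-H9 has made 14% of its change in bond order. Comparing the bonds with each other, at the transition state, C2-N9 is further along than O3-H9, and at the transition state, C2-N9 is further along than N9-H9. Along the path O3-H9 and N9-H9 change together. For the bond drawn double on the left, the saddle point has C2-O5 with a bond order of 1.33 at the transition state. Where does the saddle lie between the two ends? On average the three forming and breaking bonds stand at 21% of their change in bond order, and the saddle point is early.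

Last, the energies. Unless something else is named, an energy here is an electronic energy at ωB97M-V/def2-TZVP on geometries from B3LYP-D3(BJ)/def2-SVP in the gas phase and a barrier is counted from the complex of the two partners. How high is the climb? The calculation gives a barrier that comes to 6.3 kcal/mol above the complex of the two partners, in electronic energy at ωB97M-V/def2-TZVP//B3LYP-D3(BJ)/def2-SVP in the gas phase. And the end of the step? Next comes a reaction energy that comes to -33.5 kcal/mol between the minima at the two ends of the path, in electronic energy at ωB97M-V/def2-TZVP//B3LYP-D3(BJ)/def2-SVP in the gas phase.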